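`F/[CH:5]=[CH:7]/[CH:9]=[CH2:1].COC(=O)[C:3](F)=[CH2:8]`

Six atoms make up the ring in which everything changes: C1, C9, C7 and C5 from the diene `C=C/C=C/F`, and C3 and C8 from the alkene `C=C(F)C(=O)OC`. Written with its labels, the step is `F/[CH:5]=[CH:7]/[CH:9]=[CH2:1].COC(=O)[C:3](F)=[CH2:8]>>COC(=O)[C@:3]1(F)[C@H:5](F)[CH:7]=[CH:9][CH2:1][CH2:8]1`.

Which bonds must change? Two bonds form. C1-C8 forms between the methylene end of the diene and the methylene end of the alkene. C5-C3 forms between the two carbons that each bear a fluorine, and C3 also carries the ester group. Inside the diene, C1-C9 drops to a single bond and C7-C5 drops to a single bond, while C9-C7 rises to a double bond. In the alkene, C8-C3 drops to a single bond. The product `COC(=O)[C@@]1(F)CCC=C[C@H]1F` is a cyclohexene with fluorine on two neighbouring ring carbons.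

What shape does the saddle point take? The reacting atoms form a ring of six atoms, the diene is s-cis, and the approach is endo.

How high is the barrier? That question needs a convention to be fixed beforehand. Throughout, unless something else is named, an energy here is an electronic energy at ωB97M-V/def2-TZVP on geometries from B3LYP-D3(BJ)/def2-SVP in the gas phase, and a barrier is counted from the separated molecules. For this saddle point the calculation finds a barrier in electronic energy above the separated molecules at ωB97M-V/def2-TZVP//B3LYP-D3(BJ)/def2-SVP in the gas phase that comes to 18.7 kcal/mol.

What do other levels give for the very same geometries? Nothing about the structures is touched in this comparison: keeping the structures of the saddle point and of the minima on both sides as B3LYP-D3(BJ)/def2-SVP gave them, the barrier in electronic energy above the separated molecules in the gas phase is 10.6 kcal/mol at B3LYP-D3(BJ)/def2-SVP, 19.3 kcal/mol at B3LYP/6-31G(d), 13.4 kcal/mol at M06-2X/6-31G(d), 18.0 kcal/mol at ωB97X-D/6-311+G(d,p) and 18.7 kcal/mol at ωB97M-V/def2-TZVP.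

How does each of them stand against the level that produced the geometries? Taking the hybrid functional without its dispersion term, in electronic energy in the gas phase, the change from B3LYP-D3(BJ)/def2-SVP to B3LYP/6-31G(d)//B3LYP-D3(BJ)/def2-SVP raises the barrier, counted from the separated molecules, by 8.8 kcal/mol. For the next level in the row, in electronic energy in the gas phase, the change from B3LYP-D3(BJ)/def2-SVP to M06-2X/6-31G(d)//B3LYP-D3(BJ)/def2-SVP raises the barrier, counted from the separated molecules, by 2.9 kcal/mol. Finally, in electronic energy in the gas phase, the change from B3LYP-D3(BJ)/def2-SVP to ωB97X-D/6-311+G(d,p)//B3LYP-D3(BJ)/def2-SVP raises the barrier, counted from the separated molecules, by 7.4 kcal/mol.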